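The forecaster could see the drawn structures, the bonds that change, the level, the medium and what was asked, and it could see no number of the calculation. The reaction as drawn is `CC[N:4]=[N+:9]=[N-:6].c1cncc(C[C:5]#[CH:3])c1>>CC[n:4]1[n:9][n:6][c:5](Cc2cccnc2)[cH:3]1`.

The step drawn here, read from left to right, is a 1,3-dipolar cycloaddition of an azide to an alkyne. Partner A is `CC[N:4]=[N+:9]=[N-:6]`, which bears N4, N6 and N9, and partner B is `[CH:3]#[C:5]Cc1cccnc1`, which bears C3 and C5.

What do the drawings show? Partner A is an open chain of three nitrogens, N4, N9 and N6, and an ethyl group stands on N4. Partner B has a triple bond between C3 and C5. C3 is the terminal carbon and carries a hydrogen, while C5 carries a methylene group that leads to a pyridine ring. Two bonds form, N4-C3 and N6-C5. The product has a ring of five atoms, N4, N9, N6, C5 and C3, with the ethyl group on N4 and the pyridylmethyl group on C5.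

How high should the barrier be? The forecaster reasoned that neither partner was strongly activated. It expected the ethyl group to do little to the barrier. It thought that the methylene would insulate the pyridine ring from the triple bond. From such partners the forecaster expected a slow step. It reasoned that the complex of the two partners would gain a little stabilisation that the climb would have to pay back.

How long should the two new bonds be at the saddle point? The forecaster mistook N6 for the more nucleophilic end, which in an azide is the substituted nitrogen, here N4, and reasoned that C5 would be the more electrophilic end of the alkyne. It expected N6-C5 to be slightly shorter than N4-C3.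

Where should the saddle point lie on the path? The forecaster judged that the bonding there would sit roughly midway between the complex and the product. It expected a central transition state.

Now the calculation. The setting, unless another is named: electronic energy, ωB97M-V/def2-TZVP//B3LYP-D3(BJ)/def2-SVP, the gas phase, with a barrier measured from the complex of the two partners.

What does it cost to bend the partners into their shapes at the saddle point? The electronic distortion energy of partner A at B3LYP-D3(BJ)/def2-SVP in the gas phase, 18.2 kcal/mol, is larger than that of partner B, 8.0 kcal/mol. Set against this comes an electronic interaction energy of -12.1 kcal/mol between the two distorted partners at the transition state at B3LYP-D3(BJ)/def2-SVP in the gas phase.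

And the frontier orbitals? The gap from the HOMO of partner A to the LUMO of partner B at B3LYP-D3(BJ)/def2-SVP, 6.1 eV, and the gap from the HOMO of partner B to the LUMO of partner A at B3LYP-D3(BJ)/def2-SVP, 6.2 eV, are about the same.

How high is the climb itself? Keeping the structures of the saddle point and of the minima on both sides as B3LYP-D3(BJ)/def2-SVP gave them, the barrier in electronic energy above the complex of the two partners in the gas phase is 21.1 kcal/mol at B3LYP-D3(BJ)/def2-SVP, 23.0 kcal/mol at B3LYP-D3(BJ)/def2-TZVP, 25.9 kcal/mol at ωB97X-D/6-311+G(d,p), 24.6 kcal/mol at ωB97X-D/def2-SVP and 24.9 kcal/mol at ωB97M-V/def2-TZVP. The blind forecast of 27.0 kcal/mol for the barrier in electronic energy above the complex of the two partners at ωB97M-V/def2-TZVP//B3LYP-D3(BJ)/def2-SVP in the gas phase turned out 2.1 kcal/mol too high. The whole step comes with a -70.9 kcal/mol reaction energy at ωB97M-V/def2-TZVP//B3LYP-D3(BJ)/def2-SVP in the gas phase, in electronic energy, between the minima at the two ends of the path.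

Next, the geometry of the saddle point. The optimised structure has N4-C3 at 2.17 Å at the transition state. The forecast of 2.27 Å for N4-C3 turned out 0.10 Å too long, which counts as a hit. The same structure shows N6-C5 at 2.21 Å. The forecast of 2.20 Å for N6-C5 turned out 0.01 Å too short, which counts as a hit. The finished ring has N4-C3 at 1.36 Å at the product end of the path and N6-C5 at 1.36 Å.

How far have the bonds come? The bond orders are of Wiberg's kind, in the IAO basis, at B3LYP-D3(BJ)/def2-SVP. The saddle point carries N4-C3 with a bond order of 0.29 at the transition state and N6-C5 with a bond order of 0.28. Among the bonds already present, the calculation finds N4-N9 with a bond order of 1.47, N9-N6 with a bond order of 2.12 and C3-C5 with a bond order of 2.54. N4-C3 has covered 22% of the way to its product bond order, and N6-C5 has covered 21% of the way to its product bond order. The two forming bonds have made 22% of their change in bond order on average.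

That leaves the place of the saddle point on the path. The blind forecast that the transition state would be central does not hold: this is an early transition state.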